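Student: When a paper quotes a barrier for this cycloaddition, how far does the number depend on the level that was used?

Tutor: Let us begin with the structures as drawn. The furan `CS[c:9]1o[cH:2][cH:7][cH:8]1` carries a methylsulfanyl group on C9, next to the ring oxygen; C2, on the other side of that oxygen, bears only hydrogen. In acrylamide, `NC(=O)[CH:6]=[CH2:1]`, the carboxamide group sits on C6, and C1 is the free methylene end. The product `CS[C@@:9]12O[C@@H:2]([CH:7]=[CH:8]1)[C@@H:6](C(N)=O)[CH2:1]2` tells us which atoms are joined. C9-C1 forms and C2-C6 forms, so the sulfur-bearing carbon is linked to the methylene end and the carboxamide lands beside C2. C8-C7 rises to a double bond, while C1-C6 drops to a single bond. At the saddle point the reacting atoms form a ring of six atoms, and the approach is endo.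

How high is the climb to that saddle point, and what does the reaction give back? A convention comes before any energy: what follows is electronic energy at B3LYP-D3(BJ)/def2-SVP in the gas phase wherever nothing else is named, with each barrier counted from the separated molecules. For the geometry's own level the calculation finds a barrier of 15.3 kcal/mol in electronic energy above the separated molecules at B3LYP-D3(BJ)/def2-SVP in the gas phase. The product side comes out as a -11.2 kcal/mol reaction energy in electronic energy between the separate, relaxed molecules of the two sides at B3LYP-D3(BJ)/def2-SVP in the gas phase.

Every other level is a single point on those optimised structures. What does another basis set with the same functional name do? The result is a barrier of 15.0 kcal/mol in electronic energy above the separated molecules at B3LYP-D3(BJ)/6-31G(d)//B3LYP-D3(BJ)/def2-SVP in the gas phase, and going from B3LYP-D3(BJ)/def2-SVP to B3LYP-D3(BJ)/6-31G(d)//B3LYP-D3(BJ)/def2-SVP, in electronic energy in the gas phase, moves the barrier, counted from the separated molecules, by 0.4 kcal/mol, which counts as about the same.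

Now the two levels that share another functional name. One of them yields a barrier of 16.2 kcal/mol in electronic energy above the separated molecules at M06-2X/6-311+G(d,p)//B3LYP-D3(BJ)/def2-SVP in the gas phase; going from B3LYP-D3(BJ)/def2-SVP to M06-2X/6-311+G(d,p)//B3LYP-D3(BJ)/def2-SVP, in electronic energy in the gas phase, moves the barrier, counted from the separated molecules, by 0.9 kcal/mol, which counts as about the same. Its partner has a barrier of 18.8 kcal/mol in electronic energy above the separated molecules at M06-2X/def2-TZVP//B3LYP-D3(BJ)/def2-SVP in the gas phase, and here going from B3LYP-D3(BJ)/def2-SVP to M06-2X/def2-TZVP//B3LYP-D3(BJ)/def2-SVP, in electronic energy in the gas phase, raises the barrier, counted from the separated molecules, by 3.5 kcal/mol.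

Two levels remain. As for one, going from B3LYP-D3(BJ)/def2-SVP to PBE0-D3(BJ)/def2-TZVP//B3LYP-D3(BJ)/def2-SVP, in electronic energy in the gas phase, moves the barrier, counted from the separated molecules, by 0.5 kcal/mol, which counts as about the same. As for the other, going from B3LYP-D3(BJ)/def2-SVP to ωB97M-V/def2-TZVP//B3LYP-D3(BJ)/def2-SVP, in electronic energy in the gas phase, raises the barrier, counted from the separated molecules, by 3.4 kcal/mol.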